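`CN(C)C(=O)[C:4]1=[CH:3][CH2:6]C[CH2:8]1`

Let us start at the board with the ring as drawn. C4 is an alkene carbon of a five-membered ring, and it carries the dimethylamide group through the carbonyl carbon. Its partner in the double bond is C3, which bears one hydrogen. C3 is bonded to C6, and C4 is bonded to C8. So the two saturated ring carbons that flank the double bond are C6 and C8. Each holds two hydrogens, and we label one on each: H6 on C6, H8 on C8. An unlabelled methylene carbon links C6 and C8 and closes the ring. The amide group therefore stands on the carbon next to C8, and C6 is joined to C4 through C3.

Written out, the step we want to think through is `CN(C)C(=O)[C:4]1=[CH:3][CH2:6]C[CH2:8]1>>CN(C)C(=O)[C:4]1=[CH:8]C[CH:6]=[CH:3]1.[H][H]`.

As drawn, from left to right, this step is a loss of dihydrogen from a five-membered ring (a 1,4-elimination across the ring).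

Now we read the changes off the two sides. H6 leaves C6 and H8 leaves C8, so H6-C6 and C8-H8 break, and H6-H8 forms as the dihydrogen molecule. In the ring, C6-C3 rises to a double bond and C4-C8 rises to a double bond, while C3-C4 drops to a single bond. The drawn ring on the right therefore has two double bonds, joined through C3-C4, with the amide group on C4 and the methylene carbon between C6 and C8.

Before any number goes up, we write down what a forecaster would expect from these structures alone. The forecaster reasoned that two bonds from carbon to hydrogen would have to break at once. It argued that only the one bond between the hydrogens and some added conjugation would be gained in return. The forecaster thought that this cost would set the height of the barrier, and it guessed a value from that. The forecaster pictured the whole change as one continuous motion with no intermediate, and it expected a single transition state. The forecaster reasoned that the amide group would polarize the transfer and make H8 a little more acidic, but it probably picked the wrong hydrogen, since the one that the amide acidifies by conjugation is H6. It expected C8-H8 to lengthen ahead of the formation of H6-H8. The forecaster judged that the bonds lost and the bonds made would roughly balance, and it expected a central transition state.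

Now the calculation. The level is B3LYP-D3(BJ)/def2-SVP in the gas phase and the energies are given in electronic energy, unless something else is named; a barrier is counted from the minimum at the reactant end of the path. By bond order is meant the Wiberg bond order in the IAO basis, by charge the IAO charge.

There are three distances to watch as we walk along the path from the reactant end: the two that tie H6 and H8 to their carbons, and the one between H6 and H8 themselves. We take the first of our two stops. In the calculation, at 9% of the stretch of the path in which the bonds change the electronic energy at B3LYP-D3(BJ)/def2-SVP in the gas phase is 32.2 kcal/mol above the minimum at the reactant end of the path, with H6-H8 at 1.48 Å (bond order 0.06), H6-C6 at 1.25 Å (0.83), C8-H8 at 1.22 Å (0.84).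

Next question for the board: where on this stretch does the saddle point stand? The transition state comes at 43% of the stretch of the path in which the bonds change. The blind forecast that the transition state would be central holds: judged by how far the bond changes have come, the transition state is central.

How high is that saddle point? The climb comes out as a barrier in electronic energy above the minimum at the reactant end of the path at B3LYP-D3(BJ)/def2-SVP in the gas phase that comes to 60.7 kcal/mol. Beside it stands a barrier in electronic energy above the minimum at the reactant end of the path at ωB97M-V/def2-TZVP//B3LYP-D3(BJ)/def2-SVP in the gas phase that comes to 64.2 kcal/mol. The blind forecast of 70.0 kcal/mol for the barrier in electronic energy above the minimum at the reactant end of the path at B3LYP-D3(BJ)/def2-SVP in the gas phase was 9.3 kcal/mol too high.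

Now we turn to the timing. Do the two bonds to hydrogen that break go one after the other? Along the path H6-C6 and C8-H8 change together. H6-C6 and C8-H8 are about equally far along at the transition state. What about the new bond between the hydrogens, set against C8-H8? The blind forecast that C8-H8 would change before H6-H8 along the path has the numbers leaning for it: the bond orders at our stops put C8-H8 ahead, though not by enough on every measure for a firm call. On the shape of the whole path, the forecast that the path would run in one stage holds: the path runs in one stage.

One stop remains on the same stretch, and we put the same three distances on the board again. Here, at 49% of the stretch of the path in which the bonds change the electronic energy at B3LYP-D3(BJ)/def2-SVP in the gas phase is 60.1 kcal/mol above the minimum at the reactant end of the path, with H6-H8 at 0.91 Å (bond order 0.60), H6-C6 at 1.67 Å (0.28), C8-H8 at 1.63 Å (0.30).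

The point at 49% of that stretch is not the path's end: its energy stands 28.7 kcal/mol above the minimum at the product end of the path. The step carries a reaction energy of 31.4 kcal/mol in electronic energy between the minima at the two ends of the path at B3LYP-D3(BJ)/def2-SVP in the gas phase.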